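`N[CH:6]=[O:9].C[C:2](=O)[C:4](N)=O`

The bonds at stake are C6-C4, C2-O9, C2-C4 and C6-O9, in the reaction `N[CH:6]=[O:9].C[C:2](=O)[C:4](N)=O>>C[C:2](=O)[O:9][CH:6](N)[C:4](N)=O`. This step is classed by the bonds that change in it: a carbon-carbon bond forms, a carbon-oxygen bond forms, a carbon-carbon bond breaks and a carbon-oxygen double bond becomes a single bond; the other members are steps that start from two molecules, taken from a public data set and computed anew, that share this pattern. For the class it counts which bonds change and which of them share an atom, nothing else in the molecules; no member has more than 10 non-hydrogen atoms.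

What are the two molecules? Formamide, `N[CH:6]=[O:9]`, has a C6 that carries a hydrogen and an amino group and is double-bonded to O9. The other molecule, `C[C:2](=O)[C:4](N)=O`, is the amide of pyruvic acid. Its C2 carries a methyl group and a ketone oxygen, its C4 an amino group and an amide oxygen, and the single bond C2-C4 links these two carbonyl carbons.

Which bonds change, and how? C2-C4 breaks. C6-C4 forms, joining the formamide carbon to the amide carbon, and C2-O9 forms, joining the ketone carbon to the formamide oxygen. C6-O9 drops to a single bond. At the saddle point C6, O9, C2 and C4 make up a ring of four atoms.

What is new in the product, `C[C:2](=O)[O:9][CH:6](N)[C:4](N)=O`? C2 is now the carbonyl carbon of an acetate ester, bearing its methyl group, its double-bonded oxygen and O9. C6 is now a saturated carbon bearing O9, C4, an amino group and a hydrogen, and C4 is the carbonyl carbon of a primary amide on C6.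

The geometries come from B3LYP-D3(BJ)/def2-SVP; the barriers, electronic energies in the gas phase, count from the separated molecules. At B3LYP-D3(BJ)/def2-SVP this step's barrier is 51.7 kcal/mol, at ωB97M-V/def2-TZVP 55.2 kcal/mol: a move by +3.5 kcal/mol. Among the 73 steps of its class computed alike the median move is +3.8 kcal/mol; between +2.1 kcal/mol and +5.8 kcal/mol lie eight of ten: this step lies inside that span. For a next step of this class computed alike, add the class's median to its barrier at B3LYP-D3(BJ)/def2-SVP and allow 2.0 kcal/mol either way for the barrier at ωB97M-V/def2-TZVP: of the steps counted, eight of ten or more bear that out. This step's own barriers, 51.7 kcal/mol at B3LYP-D3(BJ)/def2-SVP and 55.2 kcal/mol at ωB97M-V/def2-TZVP, differ by 3.5 kcal/mol; once the median is added the distance is 0.3 kcal/mol (the sum: 55.5 kcal/mol): within the allowance. This step belongs to the 73 steps counted.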